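What could the forecaster see? The drawn structures at both ends of the step, the bonds that change, the level and the medium. What it could not see was any number from the calculation, and a sceptic keeps that line in view throughout.

The step as drawn is `CC(=O)[N:6]=[S@@:3](c1c(F)c(F)c(F)c(F)c1F)[CH2:5][C:2](C)=[CH2:9]>>CC(=O)[N:6]([CH2:9][C:2](C)=[CH2:5])[S:3]c1c(F)c(F)c(F)c(F)c1F`. The step drawn here, read from left to right, is a [2,3] rearrangement of an allyl sulfilimine to an N-allyl sulfenamide.

Read the drawing atom by atom. In the reactant, S3 carries the pentafluorophenyl ring, is doubly bonded to N6 and holds the methylene carbon C5. N6 bears the acetyl group. C5 is joined to C2, which bears a methyl group and is doubly bonded to the terminal methylene carbon C9. In the product, N6 holds the acetyl group, S3 and C9, and S3 still carries its ring. So C9-N6 forms and C5-S3 breaks; C9-C2 and S3-N6 drop to single bonds, and C2-C5 rises to a double bond.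

How high is the barrier, and what does the saddle point look like? From these structures the forecaster reasoned that the pentafluorophenyl ring would make sulfur a better leaving partner for C5. It expected the acetyl group to temper the nucleophilicity of nitrogen somewhat. It expected the methyl group on C2 to stabilize partial positive character on the central allyl carbon, a mistaken premise, since in an allyl unit such character develops on the end carbons. The forecaster concluded that these effects would settle on one definite figure for the barrier. The forecaster judged that the step should be exothermic and that the sulfur-carbon bond should be weak, so the transition state should lie on the early side. The forecaster expected C5-S3 to be stretched beyond a normal single bond but unsevered there, and it expected C9-N6 to be still long.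

Does a saddle point stand between these two ends? The calculation locates one, with a single imaginary frequency of 226i cm-1. C9-N6 makes up 49% of the stretching of the two forming and breaking bonds in the imaginary mode, and C5-S3 makes up 51% of the stretching of the two forming and breaking bonds in the imaginary mode.

How far has the breaking bond stretched? The optimised structures give C5-S3 measuring 1.84 Å at the reactant end of the path, then C5-S3 measuring 2.36 Å at the transition state. The forecast of 2.40 Å for C5-S3 was 0.04 Å too long, which counts as a hit.

The new bond needs the same check. For comparison, the optimised structures give C9-N6 measuring 1.47 Å at the product end of the path and C9-N6 measuring 2.48 Å at the transition state. The forecast of 2.15 Å for C9-N6 was 0.33 Å too short.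

Distances alone leave open how much of each bond is present. For that question, by bond order is meant the Wiberg bond order in the IAO basis, by charge the IAO charge, at B3LYP-D3(BJ)/def2-SVP. The two bonds that are made and broken stand at a bond order of 0.18 for C9-N6 at the transition state and a bond order of 0.44 for C5-S3. The allyl frame beside them has a bond order of 1.33 for C2-C5 and a bond order of 1.59 for C9-C2.

How far along the path do those values place each bond? C9-N6 has made 19% of its change in bond order, and C5-S3 has made 52% of its change in bond order. C5-S3 is further along than C9-N6 at the transition state. The two forming and breaking bonds have made 35% of their change in bond order on average at the transition state. The blind forecast that the transition state would be early holds: the saddle point is early.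

Where does charge shift on the way to the saddle point? Sulfur shows a charge of 0.90 e on S3 at the reactant end of the path, then a charge of 0.65 e on S3 at the transition state. Nitrogen shows a charge of -0.68 e on N6 at the reactant end of the path, then a charge of -0.59 e on N6 at the transition state. The allyl termini complete the account: the departing end has a charge of -0.33 e on C5 at the reactant end of the path, then a charge of -0.26 e on C5 at the transition state. The arriving end has a charge of -0.27 e on C9 at the reactant end of the path, then a charge of -0.21 e on C9 at the transition state.

The energies remain, and their terms need fixing: unless something else is named, barriers are counted from the reactant at its lowest located minimum and given in electronic energy, in the gas phase, at ωB97M-V/def2-TZVP//B3LYP-D3(BJ)/def2-SVP. Between the two ends of the step stands a -27.6 kcal/mol reaction energy between the reactant and the product, each at its lowest located minimum, in electronic energy at ωB97M-V/def2-TZVP//B3LYP-D3(BJ)/def2-SVP in the gas phase.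

Does the surrounding medium alter the height? At B3LYP-D3(BJ)/def2-SVP, in electronic energy, the SMD (solvation model based on density) continuum model of acetonitrile in place of the gas phase raises the barrier, counted from the reactant at its lowest located minimum, by 1.6 kcal/mol. In the second solvent, at B3LYP-D3(BJ)/def2-SVP, in electronic energy, the SMD (solvation model based on density) continuum model of toluene in place of the gas phase moves the barrier, counted from the reactant at its lowest located minimum, by 0.5 kcal/mol: the two values count as about the same.

That leaves the height itself, and how much it depends on the method. One set of structures, the saddle point and the minima on both sides as optimised at B3LYP-D3(BJ)/def2-SVP, gives a barrier in electronic energy above the reactant at its lowest located minimum in the gas phase of 12.2 kcal/mol at B3LYP-D3(BJ)/def2-SVP, 18.6 kcal/mol at M06-2X/6-311+G(d,p), 16.3 kcal/mol at PBE0-D3(BJ)/def2-SVP, 22.6 kcal/mol at ωB97X-D/def2-TZVP and 23.5 kcal/mol at ωB97M-V/def2-TZVP. The blind forecast of 21.0 kcal/mol for the barrier in electronic energy above the reactant at its lowest located minimum at ωB97M-V/def2-TZVP//B3LYP-D3(BJ)/def2-SVP in the gas phase was 2.5 kcal/mol too low.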